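The forecaster could see the two structures, the bonds that change, the level and the medium, and it could see no number from the calculation. The reaction in front of it was `C[C:1](N)=[CH2:7].C[CH:6](C)C>>C[C:1](N)([CH3:7])[C:6](C)(C)C`. Partner A is `C[CH:6](C)C`, which bears H6 and C6, and partner B is `[CH2:7]=[C:1](C)N`, which bears C1 and C7. In partner A, C6 is the central carbon, bonded to three methyl groups and to H6. In partner B, C1 carries an amino group and a methyl group and is double-bonded to the methylene end C7. Across the step, C6-H6 breaks, H6-C7 forms as a new bond, C6-C1 forms as a new bond, and C1-C7 drops to a single bond. H6 ends up on C7 and C6 ends up on C1, and the reacting atoms form a ring of four atoms at the transition state.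

The forecaster reasoned that this was a four-centre transfer of a saturated hydrogen across a double bond. It thought that such an array would align its orbitals poorly. It argued that both partners would have to distort strongly before any new bonding paid back. The forecaster judged that the amino group on C1 would polarise the double bond, and it reasoned that a hydride-like H6 arriving at C7 would be a mismatch. It reasoned that a proton-like H6 would instead force C6 to act as a nucleophile at C1. It argued that the new bond C6-C1 would join two heavily substituted carbons, and it expected that to add to the barrier. From all this the forecaster inferred one figure for the barrier.

For the geometry, the forecaster expected C6-H6 to be stretched past its normal length. H6-C7 should be somewhat longer than that, with H6 roughly midway between the two carbons. The forecaster reasoned that the step would release energy by turning a pi bond into a new single bond, and it thought the substituents of the product would give some of that back. The transition state should then be central, near the middle of the path.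

Now the calculation. What follows is electronic energy at M06-2X/def2-TZVP on geometries from B3LYP-D3(BJ)/def2-SVP in the gas phase wherever nothing else is named, with each barrier counted from the separated molecules. How high is the climb? Keeping the structures of the saddle point and of the minima on both sides as B3LYP-D3(BJ)/def2-SVP gave them, the barrier in electronic energy above the separated molecules in the gas phase is 77.3 kcal/mol at B3LYP-D3(BJ)/def2-SVP, 82.8 kcal/mol at ωB97M-V/def2-TZVP and 83.2 kcal/mol at M06-2X/def2-TZVP. The blind forecast of 72.0 kcal/mol for the barrier in electronic energy above the separated molecules at M06-2X/def2-TZVP//B3LYP-D3(BJ)/def2-SVP in the gas phase lies 11.2 kcal/mol under the calculated value.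

Where does that energy go? On the cost of reshaping the two molecules, the electronic distortion energy of partner A at B3LYP-D3(BJ)/def2-SVP in the gas phase, 57.6 kcal/mol, is larger than that of partner B, 12.0 kcal/mol. Next comes an electronic interaction energy of 7.7 kcal/mol between the two distorted partners at the transition state at B3LYP-D3(BJ)/def2-SVP in the gas phase. Between the frontier orbitals of the pair, the gap from the HOMO of partner B to the LUMO of partner A at B3LYP-D3(BJ)/def2-SVP, 6.8 eV, is smaller than the gap from the HOMO of partner A to the LUMO of partner B at B3LYP-D3(BJ)/def2-SVP, 9.8 eV.

The saddle point itself is the next thing to look at, starting with the hydrogen in transit. Partner A starts with C6-H6 at 1.10 Å at the reactant end of the path, and the optimised structure has C6-H6 at 1.64 Å at the transition state. The forecast of 1.40 Å for C6-H6 is 0.24 Å shorter than the calculated value. For the new bond to that hydrogen the calculation has H6-C7 at 1.10 Å at the product end of the path and H6-C7 at 1.32 Å at the transition state. The forecast of 1.45 Å for H6-C7 is 0.13 Å longer than the calculated value. The new carbon-carbon bond has C6-C1 at 2.56 Å. Next comes C6-C1 at 1.59 Å at the product end of the path.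

Lengths are one measure, and bond orders and charges are another. By bond order is meant the Wiberg bond order in the IAO basis, by charge the IAO charge, at B3LYP-D3(BJ)/def2-SVP. The saddle point carries a C6-H6 bond order of 0.20 at the transition state, an H6-C7 bond order of 0.46 and a C6-C1 bond order of 0.15. The old double bond stands with a C1-C7 bond order of 1.09. On the flow of electrons, partner B has given up 0.24 e of charge at the transition state, and partner A has taken up 0.24 e of charge at the transition state.

How far has each bond come? C6-H6 stands at 78% of its change in bond order at the transition state, H6-C7 stands at 47% of its change in bond order, and C6-C1 stands at 16% of its change in bond order. The three forming and breaking bonds have made 47% of their change in bond order on average. The blind forecast that the transition state would be central holds: the transition state is central.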